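`CC(=O)OC[C:2]#[N+:4][CH-:5][C:8](C#N)=[CH2:3]`

Notes for later, read from the drawing. C2 holds no hydrogen and carries a methylene group, and that methylene group bears the acetate through its oxygen, so the ester group stands right next to C2. C2 is drawn triple-bonded to N4, and N4 holds the formal plus charge. N4 is bonded to C5, which has one hydrogen and holds the formal minus charge. Next to C5 stands C8, and C8 bears the cyano group. C8 is drawn double-bonded to C3, a methylene end with no other substituent. So the open chain runs C2, N4, C5, C8, C3, and its two ends are C2 and C3.

The reaction as drawn: `CC(=O)OC[C:2]#[N+:4][CH-:5][C:8](C#N)=[CH2:3]>>CC(=O)OC[C:2]1=[N:4][CH:5]=[C:8](C#N)[CH2:3]1`. As drawn, from left to right, this step is a 1,5-electrocyclisation of a C-vinyl nitrile ylide.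

One bond forms, C2-C3, and it closes the chain. The product as drawn holds a five-membered ring and carries no formal charges. N4 stands in that ring between C2 and C5. C5-C8 rises to a double bond and C8-C3 drops to a single bond. C2-N4 is drawn triple on the left and double on the right. The acetate arm stays on C2 and the cyano group on C8, on both sides of the arrow. C3 keeps its two hydrogens and C5 its one.

The setting, unless another is named: electronic energy, B3LYP-D3(BJ)/def2-SVP, the gas phase, with a barrier measured from the minimum at the reactant end of the path. Bond orders are Wiberg bond orders in the IAO basis.

The atoms to watch along the path are C2 and C3. Once 2% of the stretch of the path in which the bonds change lies behind, the electronic energy at B3LYP-D3(BJ)/def2-SVP in the gas phase has come to 9.4 kcal/mol above the minimum at the reactant end of the path; C2-C3 measures 2.81 Å (bond order 0.14).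

Where does the transition state lie? The transition state is reached at 33% of the stretch of the path in which the bonds change. The calculation puts the top of the climb at a barrier of 12.7 kcal/mol above the minimum at the reactant end of the path, in electronic energy at B3LYP-D3(BJ)/def2-SVP in the gas phase. Beside it stands a barrier of 10.8 kcal/mol above the minimum at the reactant end of the path, in electronic energy at ωB97M-V/def2-TZVP//B3LYP-D3(BJ)/def2-SVP in the gas phase. How far has the forming bond come at that saddle point? Early or late is judged here by the bond order: the forming bond has come 24% of its way at the transition state (early under 40%, late over 60%), which makes it early; the place on the way, in per cent of the stretch, is a second measure.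

At what place in the stretch is C2-C3 halfway through its change? C2-C3 reaches half of its change at 53% of the stretch of the path in which the bonds change.

Now C2 and C3 again, past the top. Once 75% of the stretch of the path in which the bonds change lies behind, the electronic energy at B3LYP-D3(BJ)/def2-SVP in the gas phase has come to 5.8 kcal/mol below the minimum at the reactant end of the path; C2-C3 measures 1.94 Å (bond order 0.80). The point at 75% of that stretch is not the path's end: its energy stands 34.4 kcal/mol above the minimum at the product end of the path. The step comes with a -40.2 kcal/mol reaction energy between the minima at the two ends of the path, in electronic energy at B3LYP-D3(BJ)/def2-SVP in the gas phase. With the geometries unchanged, a better level, ωB97M-V/def2-TZVP, gives this step a reaction energy of -48.2 kcal/mol.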